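`COC(=O)C[C:6]#[N+:2][N-:3]/[C:7](C)=[N:5]/C(C)C`

The one bond you have to make is C6-N5, and none is drawn as breaking: look at `COC(=O)C[C:6]#[N+:2][N-:3]/[C:7](C)=[N:5]/C(C)C>>COC(=O)C[c:6]1[n:2][n:3][c:7](C)[n:5]1C(C)C`. The step drawn here, read from left to right, is a ring closure of an N-imidoyl nitrile imine to a 4H-1,2,4-triazole. Now read the left side with me. C6, N2, N3, C7 and N5 form an open chain, and C6-N5 joins its two ends, so a ring closes. The product carries a five-membered ring.

What sits on these atoms? C6 carries a methylene group that bears the ester group, C7 carries a methyl group, and N5 carries an isopropyl group. N2 has a formal plus charge and N3 a formal minus charge. What about the bonds along the chain? On the left C6-N2 is drawn triple, C7-N5 double and N3-C7 single, and on the right all three lie in the ring.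

So you have three questions. How far apart are C6 and N5 at the transition state, how much of the new bond exists there, and how high is the climb?

Take the distance. The optimised structure has C6-N5 at 2.52 Å at the transition state, and you can set that beside C6-N5 at 1.38 Å at the product end of the path.

Now the bonding. By bond order is meant the Wiberg bond order in the IAO basis, by charge the IAO charge, at B3LYP-D3(BJ)/def2-SVP. At the saddle point you find C6-N5 with a bond order of 0.17 at the transition state, and C6-N5 has made 9% of its change in bond order. Along the chain the calculation has C6-N2 with a bond order of 2.19, C7-N5 with a bond order of 1.75 and N3-C7 with a bond order of 1.11.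

Where on the path does that put you? The transition state is early, and along the path the bonds change in one stage.

How high is the climb, then? Unless something else is named, an energy here is an electronic energy at B3LYP-D3(BJ)/def2-TZVP on geometries from B3LYP-D3(BJ)/def2-SVP in the gas phase and a barrier is counted from the reactant at its lowest located minimum. For this step the calculation gives a barrier of 2.9 kcal/mol at B3LYP-D3(BJ)/def2-TZVP//B3LYP-D3(BJ)/def2-SVP in the gas phase, in electronic energy, above the reactant at its lowest located minimum. And where does the step end? It ends with a -57.8 kcal/mol reaction energy at B3LYP-D3(BJ)/def2-TZVP//B3LYP-D3(BJ)/def2-SVP in the gas phase, in electronic energy, between the reactant and the product, each at its lowest located minimum. B3LYP-D3(BJ)/def2-TZVP puts this step's reaction energy too high: on the same geometries ωB97M-V/def2-TZVP gives -67.1 kcal/mol.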